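Student: What is the barrier of this step in two calculations, and what do I allow for on a next step of its class?

Tutor: Let us read the groups at the reacting atoms off the drawing: `CCOC(=O)[C:7]#[N+:2][O-:1].COC[CH:4]=[CH2:9]>>CCOC(=O)[C:7]1=[N:2][O:1][CH2:9][C@H:4]1COC`. As drawn, from left to right, this step is a 1,3-dipolar cycloaddition of a nitrile oxide to an alkene.

On the left stands the nitrile oxide. Its carbon, C7, carries an ethyl ester group through the carbonyl carbon and is joined by a triple bond to N2. N2 bears a formal positive charge, and O1 bears a formal negative charge. These three atoms form a chain, C7, N2, O1, and no further group sits on N2 or O1.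

The alkene offers two reacting atoms. C9 is its methylene end, with two hydrogens. C4 bears one hydrogen and a methoxymethyl group.

Now the bonds. The two ends of the chain meet the two ends of the alkene. C7-C4 forms, a new bond from the nitrile oxide carbon to the substituted alkene carbon. O1-C9 forms, a new bond from the oxygen to the methylene end. C4-C9 drops to a single bond. C7-N2, a triple bond on the left, stands as a double bond on the right. N2-O1 is drawn as a single bond on both sides.

The product holds a new five-membered ring of C7, N2, O1, C9 and C4, with no formal charges. The ester group remains on C7, and C4, bearing the methoxymethyl group, is a stereocentre drawn with one configuration.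

On geometries from B3LYP-D3(BJ)/def2-SVP throughout: electronic energies in the gas phase, with barriers from the separated molecules. +4.2 kcal/mol: by so much this step's barrier moves from B3LYP-D3(BJ)/def2-SVP, 5.0 kcal/mol, to B3LYP-D3(BJ)/def2-TZVP, 9.2 kcal/mol. For that change the class's median is +2.9 kcal/mol over 1,453 steps computed alike; eight of ten lie between +2.1 kcal/mol and +4.0 kcal/mol; this step lies over the upper end of that span. What to allow for on a next step of this class computed alike: 1.1 kcal/mol around the barrier at B3LYP-D3(BJ)/def2-SVP with the class's median added, as in eight of ten or more of these steps. For this step the sum did not come within the allowance: 7.9 kcal/mol, 1.3 kcal/mol from its barrier at B3LYP-D3(BJ)/def2-TZVP.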